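`N[O:1][C:6](N)=O.C[CH:3]=[CH2:4]`

How high is the barrier of this step, and how far does the number differ from one level of theory to the next?

Start with the ring of atoms in which the bonds change. At the saddle point the reacting atoms O1, C6, C4 and C3 form a ring of four atoms, and the reaction they belong to is this: `N[O:1][C:6](N)=O.C[CH:3]=[CH2:4]>>C[CH:3]([O:1]N)[CH2:4][C:6](N)=O`. Look at the left side. In `N[O:1][C:6](N)=O`, O1 is bonded to an amino nitrogen and to C6, and C6 is a carbonyl carbon that also bears an amino group. In `[CH2:4]=[CH:3]C`, C3 carries the methyl group and is doubly bonded to the end carbon C4. Now look at the right side, `C[CH:3]([CH2:4][C:6](N)=O)[O:1]N`. C4-C6 forms, C3-O1 forms, C6-O1 breaks, and C3-C4 drops to a single bond. The amino group stays on O1, the carbonyl oxygen and the other amino group stay on C6, and the methyl group stays on C3.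

Now for the energy. The saddle point and the minima on both sides were optimised at B3LYP-D3(BJ)/def2-SVP in the gas phase, and every other level here is a single point on those structures. That leaves three questions. How high is the saddle point at the level of the optimisation? What does the dispersion term contribute? What does each other level give, and what is its shift?

One convention comes in here: barriers are counted from the separated molecules; unless something else is named they are given in electronic energy, in the gas phase, at B3LYP-D3(BJ)/def2-SVP. For the optimised structures, the calculation gives a 51.7 kcal/mol barrier in electronic energy above the separated molecules at B3LYP-D3(BJ)/def2-SVP in the gas phase.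

Keep the basis set and take the dispersion term away, and you have B3LYP/def2-SVP. On the same structures this single point comes to a 57.6 kcal/mol barrier in electronic energy above the separated molecules at B3LYP/def2-SVP//B3LYP-D3(BJ)/def2-SVP in the gas phase. At B3LYP-D3(BJ)/def2-SVP, in electronic energy, the D3(BJ) dispersion term lowers the barrier, counted from the separated molecules, by 5.9 kcal/mol.

Two further levels remain, each with a functional of its own, and they share one basis set. Take M06-2X/def2-TZVP next. The single point there yields a 59.6 kcal/mol barrier in electronic energy above the separated molecules at M06-2X/def2-TZVP//B3LYP-D3(BJ)/def2-SVP in the gas phase. In electronic energy in the gas phase, the change from B3LYP-D3(BJ)/def2-SVP to M06-2X/def2-TZVP//B3LYP-D3(BJ)/def2-SVP raises the barrier, counted from the separated molecules, by 7.9 kcal/mol.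

The last single point on the same structures comes out as a 57.2 kcal/mol barrier in electronic energy above the separated molecules at ωB97M-V/def2-TZVP//B3LYP-D3(BJ)/def2-SVP in the gas phase. In electronic energy in the gas phase, the change from B3LYP-D3(BJ)/def2-SVP to ωB97M-V/def2-TZVP//B3LYP-D3(BJ)/def2-SVP raises the barrier, counted from the separated molecules, by 5.5 kcal/mol.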